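`C/[C:7](c1c(F)c(F)c(F)c(F)c1F)=[S+:9]\[O-:6].N#C[C:2]#[C:3]C#N>>C[C@@:7]1(c2c(F)c(F)c(F)c(F)c2F)[S:9][O:6][C:3](C#N)=[C:2]1C#N`

`C/[C:7](c1ccc(C#N)cc1)=[S+:9]\[O-:6].N#C[C:2]#[C:3]C#N>>C[C@@:7]1(c2ccc(C#N)cc2)[S:9][O:6][C:3](C#N)=[C:2]1C#N`

Read from left to right, both reactions drawn here are of one class: each is a 1,3-dipolar cycloaddition of a sulfine (a thiocarbonyl oxide) to an alkyne.

What stays the same in both the pentafluorophenyl member and the 4-cyanophenyl member: the alkyne, a chain of four carbons and two nitrogens, with the triple bond C2-C3 in the middle and a cyano group on each of C2 and C3. The sulfine core is shared as well. C7 carries a methyl group and an aryl ring and is double-bonded to S9; S9 holds a formal positive charge and is single-bonded to O6, which holds a formal negative charge.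

Two bonds form in the same step, C7-C2 and O6-C3, and no bond is drawn as breaking outright. C7-S9 drops to a single bond, and C2-C3 is a double bond in the product.

The one group that differs is the aryl ring. The pentafluorophenyl member has a benzene ring with fluorine on all five free positions. The 4-cyanophenyl member has a benzene ring with one cyano group opposite the point of attachment and hydrogen on the other four positions. In both, the ring is attached directly to C7, a reacting atom that takes on a new bond.

Each product is a five-membered ring running C7, S9, O6, C3, C2 and back to C7, with sulfur and oxygen as neighbours. C7 is a saturated carbon there, holding the methyl group, the aryl ring, S9 and C2, and is drawn with a defined configuration. C2 and C3 each keep their cyano group, and C3 also holds O6.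

Electronic energy and the gas phase apply to every barrier here; one set of geometries, from B3LYP-D3(BJ)/def2-SVP, serves both levels; a gap is called only where it is larger than 1.0 kcal/mol; a barrier means, for both members, the height above the separated molecules.

At M06-2X/def2-TZVP, the pentafluorophenyl member has a barrier of 19.1 kcal/mol and the 4-cyanophenyl member one of 18.1 kcal/mol: the two lie 1.0 kcal/mol apart, too close to call.

At ωB97M-V/def2-TZVP one finds a barrier of 18.1 kcal/mol for the pentafluorophenyl member and of 16.8 kcal/mol for the 4-cyanophenyl member; between the two lies a gap of 1.3 kcal/mol, the 4-cyanophenyl member being the lower.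

Between M06-2X/def2-TZVP and ωB97M-V/def2-TZVP the two barriers move by -1.0 kcal/mol (the pentafluorophenyl member) and -1.3 kcal/mol (the 4-cyanophenyl member); taken as the 4-cyanophenyl member's barrier less the pentafluorophenyl member's, the gap is -1.0 kcal/mol at M06-2X/def2-TZVP and -1.3 kcal/mol at ωB97M-V/def2-TZVP, a move of 0.3 kcal/mol.

Across 566 counted pairs of 461 reactions in this class, barriers move by 0.6 kcal/mol in the median, gaps by 0.2 kcal/mol, each taken without its sign; in eight of ten pairs the gap moves by 0.5 kcal/mol at most; 259 of the pairs have a gap that is called at M06-2X/def2-TZVP: at ωB97M-V/def2-TZVP the order is kept in 251 of these, turned round in none and too close to call in 8; the count takes in this pair too.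

For a further pair of this class, the gap at ωB97M-V/def2-TZVP is usually found within 0.5 kcal/mol of the gap at M06-2X/def2-TZVP; a single barrier is another matter: its median move, 0.6 kcal/mol, is at least twice the gap's, 0.2 kcal/mol; what is counted is what the change of level does to a pair's gap, not the error of either level.

Here the gap moves by 0.3 kcal/mol, which is within the allowance of 0.5 kcal/mol; at M06-2X/def2-TZVP the two are too close to call; at ωB97M-V/def2-TZVP the 4-cyanophenyl member has the lower barrier.

How often such an estimate holds was counted on some computed cases of the class; for further cases it may hold less often.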